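`C[N:9]1[C:7](=[O:10])[C:4](=[O:6])[C:8](C(=O)C(F)(F)F)=[C:5]1C(F)(F)F`

The reactant is a five-membered ring with a methyl group on its nitrogen, a trifluoroacetyl group and a trifluoromethyl group. The methyl group sits on N9, the trifluoromethyl group on C5 and the trifluoroacetyl group on C8. C7 and C4 are neighbouring carbonyl carbons, with O10 on C7 and O6 on C4. C7 is bonded to N9 and to C4. The reaction as drawn is `C[N:9]1[C:7](=[O:10])[C:4](=[O:6])[C:8](C(=O)C(F)(F)F)=[C:5]1C(F)(F)F>>C/[N:9]=[C:5](\C(F)(F)F)[C:8](C(=O)C(F)(F)F)=[C:4]=[O:6].[C-:7]#[O+:10]`.

As drawn, from left to right, this step is a loss of carbon monoxide from a pyrrole-2,3-dione to an imidoylketene.

As drawn, N9-C7 and C7-C4 break, and C7 leaves with O10. N9-C5 rises to a double bond, C4-C8 rises to a double bond, C7-O10 rises to a triple bond, and C8-C5 drops to a single bond.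

From the structures one would expect the two breaking bonds to differ. The forecaster reasoned that a bond between two carbonyl carbons would be weak. The forecaster argued that the lone pair of N9 would strengthen N9-C7 as an amide bond. C7-C4 should therefore change before N9-C7. The forecaster pictured the lone pair of N9 pushing density through C5 and C8 into C4, and it reasoned that the ketene would build early. Only with the ketene largely formed would N9 release C7. The forecaster concluded that the path would run in two stages through a single transition state. That transition state should be late, with C7 already close to a free carbonyl fragment. The forecaster argued that breaking the two bonds would bring little compensation until late, and it judged the barrier on those grounds.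

Turning to the calculation, energies are given in electronic energy at B3LYP-D3(BJ)/def2-SVP in the gas phase, unless something else is named, and a barrier is counted from the minimum at the reactant end of the path. Charges are IAO charges and bond orders are Wiberg bond orders in the IAO basis.

The two bonds to watch along the path are N9-C7 and C7-C4. 2% into the stretch of the path in which the bonds change, the electronic energy at B3LYP-D3(BJ)/def2-SVP in the gas phase stands at 12.5 kcal/mol above the minimum at the reactant end of the path; N9-C7 is 1.47 Å long (bond order 0.99), C7-C4 is 1.65 Å long (0.82).

Do N9-C7 and C7-C4 change together or one after the other? N9-C7 is half changed at 31% of the stretch of the path in which the bonds change, and C7-C4 is half changed at 45% of that stretch. The blind forecast that C7-C4 would change before N9-C7 along the path is one that these numbers lean against: they put N9-C7 ahead, though not by enough on every measure for a firm call.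

How many stages does the path have? The forecast that the path would run in two stages does not hold: along the path the bonds change in one stage.

Where does the transition state lie? The transition state lies at 54% of the stretch of the path in which the bonds change. The blind forecast that the transition state would be late holds: judged by how far the bond changes have come at the transition state, 70% on average (under 40% early, over 60% late), the transition state is late; the per cent of the stretch says where it lies on the way, which is another measure.

How high is the climb? The calculation gives a barrier of 39.1 kcal/mol in electronic energy above the minimum at the reactant end of the path at ωB97M-V/def2-TZVP//B3LYP-D3(BJ)/def2-SVP in the gas phase. Beside it stands a barrier of 42.3 kcal/mol in electronic energy above the minimum at the reactant end of the path at B3LYP-D3(BJ)/def2-SVP in the gas phase. The blind forecast of 35.0 kcal/mol for the barrier in electronic energy above the minimum at the reactant end of the path at B3LYP-D3(BJ)/def2-SVP in the gas phase lies 7.3 kcal/mol under the calculated value.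

Beyond the transition state, the atoms to watch are again N9, C7 and C4. 76% into the stretch of the path in which the bonds change, the electronic energy at B3LYP-D3(BJ)/def2-SVP in the gas phase stands at 40.4 kcal/mol above the minimum at the reactant end of the path; N9-C7 is 2.35 Å long (bond order 0.14), C7-C4 is 2.43 Å long (0.12). The point at 76% of that stretch is not the path's end: its energy stands 10.4 kcal/mol above the minimum at the product end of the path. The step has a reaction energy of 30.0 kcal/mol in electronic energy between the minima at the two ends of the path at B3LYP-D3(BJ)/def2-SVP in the gas phase. This step's reaction energy is better taken from ωB97M-V/def2-TZVP, which on the same geometries gives +20.3 kcal/mol.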